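At the saddle point of `COC(OC)/[CH:8]=[S+:9]/[O-:3].CC(=O)[C:1]#[CH:4]>>COC(OC)[C@@H:8]1[S:9][O:3][CH:4]=[C:1]1C(C)=O`, the ring in which the bonds change has five atoms: C8, S9, O3, C4 and C1.

The step drawn here, read from left to right, is a 1,3-dipolar cycloaddition of a sulfine (a thiocarbonyl oxide) to an alkyne.

What happens to those atoms can be read from the drawing. In the sulfine, C8 is double-bonded to S9 and carries a hydrogen and a carbon with two methoxy groups. S9 bears a formal positive charge, and O3, bonded to it, a formal negative charge. In the alkyne, C1 carries the acetyl group, and C4 is the terminal carbon with its hydrogen. Two bonds form: C8-C1 and O3-C4. C8-S9 drops to a single bond. C1-C4 is drawn triple on the left and double on the right. The drawn product links the atoms in the order C8, S9, O3, C4, C1 and back to C8.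

The drawing gives no energies. How high is the barrier, what is the energy of the whole step, and how far do these numbers differ from level to level? The saddle point and the minima on both sides were optimised at B3LYP-D3(BJ)/def2-SVP, and each other level here is a single point on those structures. Unless something else is named, an energy here is an electronic energy at B3LYP-D3(BJ)/def2-SVP in the gas phase, and a barrier is counted from the separated molecules.

What does the level of the geometry itself give? The calculation arrives at a barrier of 4.1 kcal/mol in electronic energy above the separated molecules at B3LYP-D3(BJ)/def2-SVP in the gas phase. For the whole step, it has a reaction energy in electronic energy between the separate, relaxed molecules of the two sides at B3LYP-D3(BJ)/def2-SVP in the gas phase that comes to -76.4 kcal/mol.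

What becomes of these two numbers with a single point at M06-2X/def2-TZVP? This single point gives a barrier of 16.0 kcal/mol in electronic energy above the separated molecules at M06-2X/def2-TZVP//B3LYP-D3(BJ)/def2-SVP in the gas phase. Expressed as a shift, going from B3LYP-D3(BJ)/def2-SVP to M06-2X/def2-TZVP//B3LYP-D3(BJ)/def2-SVP, in electronic energy in the gas phase, raises the barrier, counted from the separated molecules, by 11.9 kcal/mol. The whole step now comes with a reaction energy in electronic energy between the separate, relaxed molecules of the two sides at M06-2X/def2-TZVP//B3LYP-D3(BJ)/def2-SVP in the gas phase that comes to -61.9 kcal/mol.

One more single point remains, and the same two questions go to it. Its result for the climb is a barrier of 18.3 kcal/mol in electronic energy above the separated molecules at ωB97X-D/def2-TZVP//B3LYP-D3(BJ)/def2-SVP in the gas phase. For the two sides of the step, the computed result is a reaction energy in electronic energy between the separate, relaxed molecules of the two sides at ωB97X-D/def2-TZVP//B3LYP-D3(BJ)/def2-SVP in the gas phase that comes to -60.1 kcal/mol. Against the level of the geometry, going from B3LYP-D3(BJ)/def2-SVP to ωB97X-D/def2-TZVP//B3LYP-D3(BJ)/def2-SVP, in electronic energy in the gas phase, raises the barrier, counted from the separated molecules, by 14.2 kcal/mol.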